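In `C[C:2]1=[CH:5][CH2:3][C:9](C(=O)C(F)(F)F)=[CH:7][CH2:10]1` the reacting atoms are the two ring methylene carbons C3 and C10: C3 is bonded to C9, which carries the trifluoroacetyl group, and C10 is bonded to C2, which carries the methyl group. The other ring neighbours, C5 of C3 and C7 of C10, each carry one hydrogen. With labels, the step is drawn as `C[C:2]1=[CH:5][CH2:3][C:9](C(=O)C(F)(F)F)=[CH:7][CH2:10]1>>C[c:2]1[cH:5][cH:3][c:9](C(=O)C(F)(F)F)[cH:7][cH:10]1.[H][H]`. As drawn, from left to right, this step is a loss of dihydrogen from a cyclohexa-1,4-diene to an arene. The reactant is a six-membered carbon ring with two ring double bonds, and its two methylene carbons stand opposite each other across the ring. The products are the benzene derivative `C[c:2]1[cH:5][cH:3][c:9](C(=O)C(F)(F)F)[cH:7][cH:10]1` and dihydrogen, `[H][H]`. C3 holds H3 and one further hydrogen; C10 holds H10 and one further hydrogen. The bonds H3-C3 and C10-H10 break, and the new bond H3-H10 joins these two hydrogens in the dihydrogen molecule. The ring bonds C3-C5, C3-C9, C2-C10 and C10-C7, drawn single in the reactant, gain double-bond character. C5-C2 and C7-C9, drawn double in the reactant, become ring bonds of the arene, in which C2 and C9 stand para to each other. A reaction energy is the difference between the separate, relaxed molecules of the two sides; electronic energies in the gas phase are used throughout; the geometries come from B3LYP-D3(BJ)/def2-SVP and stay the same at both levels. The reaction energy of this step is 0.8 kcal/mol at B3LYP-D3(BJ)/def2-SVP, 3.7 kcal/mol at ωB97M-V/def2-TZVP; the shift is +2.9 kcal/mol. In this class, with 117 steps counted, shifts run from +2.3 kcal/mol to +3.5 kcal/mol in eight cases of ten, with a median of +2.7 kcal/mol; this step, one of those counted, lies inside that span. As to a further step of the class, the estimate of the reaction energy at ωB97M-V/def2-TZVP is the value at B3LYP-D3(BJ)/def2-SVP plus 2.7 kcal/mol, with a margin of 0.8 kcal/mol, as far as that span reaches from the median; the margin is on the shift between the two levels alone, not on how accurate either level is. This step by the rule: 0.8 kcal/mol plus 2.7 kcal/mol comes to 3.5 kcal/mol, where ωB97M-V/def2-TZVP gives 3.7 kcal/mol, 0.2 kcal/mol away, inside the margin; if the 2.7 kcal/mol is left out, the gap comes to 2.9 kcal/mol.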